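`Fc1ccccc1[C:9]#[N+:7][CH-:2][C:3](C(F)(F)F)=[O:8]`

C9-O8 is the one bond that has to form in `Fc1ccccc1[C:9]#[N+:7][CH-:2][C:3](C(F)(F)F)=[O:8]>>Fc1ccccc1-[c:9]1[o:8][c:3](C(F)(F)F)[cH:2][n:7]1`, and no atom loses a neighbour on the way. The step drawn here, read from left to right, is a ring closure of a C-acyl nitrile ylide to an oxazole.

What do the reacting atoms carry? On the left, C9 holds the fluorophenyl ring and a triple bond to N7, and N7 bears the formal positive charge. N7 is joined to C2, the carbon with one hydrogen and the formal negative charge. C2 is joined to C3, and C3 holds the trifluoromethyl group and a double bond to O8. The open chain thus has C9 at one end and O8 at the other, and joining those ends gives the five-membered ring of the oxazole on the right. C9-N7, C3-O8 and C2-C3 each end up inside that ring.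

That leaves several things to be known. How close are C9 and O8 at the saddle point? How far has the new bond come there? What has happened meanwhile to the bonds of the chain? Does charge pass between the two ends of the new bond? And how high is the climb?

The path does pass a saddle point, with a single imaginary frequency of 119i cm-1. There the optimised structure has C9-O8 measuring 2.45 Å at the transition state. Set beside it stands C9-O8 measuring 1.37 Å at the product end of the path.

To judge the progress of each bond, a definition is needed: by bond order is meant the Wiberg bond order in the IAO basis, by charge the IAO charge, at B3LYP-D3(BJ)/def2-SVP. C9-O8 has made 11% of its change in bond order at the transition state, with a C9-O8 bond order of 0.19. The chain at that point shows a C9-N7 bond order of 2.24, a C3-O8 bond order of 1.58 and a C2-C3 bond order of 1.29.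

Now the charges, each read at both points of the path. The calculation has C9 with a charge of 0.19 e at the reactant end of the path and C9 with a charge of 0.24 e at the transition state. At the other end of the new bond stand O8 with a charge of -0.47 e at the reactant end of the path and O8 with a charge of -0.47 e at the transition state.

Where, then, does the saddle point lie between the two ends? The saddle point is early.

What remains is the energy, and its terms need stating: unless something else is named, an energy here is an electronic energy at ωB97M-V/def2-TZVP on geometries from B3LYP-D3(BJ)/def2-SVP in the gas phase and a barrier is counted from the reactant at its lowest located minimum. For the climb, the calculation gives a barrier that comes to 0.8 kcal/mol in electronic energy above the reactant at its lowest located minimum at ωB97M-V/def2-TZVP//B3LYP-D3(BJ)/def2-SVP in the gas phase. Where does the step end? It closes with a -45.6 kcal/mol reaction energy in electronic energy between the reactant and the product, each at its lowest located minimum at ωB97M-V/def2-TZVP//B3LYP-D3(BJ)/def2-SVP in the gas phase.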